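How high is the barrier for this step on palladium? The step is drawn here: `[Pd+:6]<-1(<-[P:4](C)(CC[P:2]1(C)C)C)[C@H:3](C(=O)OC)[CH2:5]c1c(cc(cc1)NC(=O)Nc1cc(ccc1)CCO)C(F)(F)F>>[PdH+:6]<-1<-2(<-[CH:5](=[CH:3]2C(=O)OC)c2ccc(NC(=O)Nc3cc(ccc3)CCO)cc2C(F)(F)F)<-[P:2](CC[P:4]1(C)C)(C)C` The step is the loss of a beta hydrogen from a cationic palladium alkyl to the metal. Arrows mark ligand atoms that lend electrons to the metal, and neighbouring carbons with arrows are held side-on as one unit. Behind both energies and geometries stands the neural network potential OrbMol v2. In the drawing Pd6-H5 forms while C5-H5 breaks; C5 joins Pd6 as part of the bound alkene. The ligands of Pd6 at the start include bis(dimethylphosphino)ethane. C3 carries the methyl ester and C5 the aryl ring, whose trifluoromethyl group sits beside the attachment and whose urea tail sits opposite it. The drawing omits it, but at the start H5 and C5 are already held by Pd6, an agostic contact. At the end the two groups on the bound alkene stand on opposite sides of the double bond. At the start C3 stands across Pd6 from P2, at the end the former H5 from P4; rearranged forms were not examined.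

The forecast was made blind: the forecaster saw a note on the starting form, the drawing and the kind of step, and no number. It reasoned that the start was already a cation with C5-H5 leaning into the open site on Pd6, that no ligand had to leave, and that H5 had only to slide onto the metal, which pointed to a small barrier. It took the donating diphosphine to help the metal accept H5 as a hydride, while the positive charge kept the side-on hold tight and palladium tended to favour that form slightly over the hydride-olefin form. It judged that the ester on C3 strengthened the alkyl bond and made the new olefin a poorer donor, a penalty partly offset by conjugation with the ester and the aryl ring. It thought the trifluoromethyl group raised the barrier marginally and the remote urea tail did almost nothing. It therefore settled on a mildly uphill step with a late saddle, H5 almost fully on Pd6 and C5-H5 well stretched.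

OrbMol v2 was fitted to ωB97M-V/def2-TZVPD; a small network taught at that level on like steps corrected its electronic energies. The complex bears a single positive charge overall, with no counterion. Gas-phase electronic energy is meant, measured from the starting minimum, if nothing else is said. The calculation shows an 8.7 kcal/mol barrier in electronic energy. One initial conformer underlies the barrier. The guess for the barrier in electronic energy, 5.0 kcal/mol, was 3.7 kcal/mol too low. The same saddle point carries a free energy barrier of 7.4 kcal/mol at 298 K and one atmosphere (Grimme's treatment of low modes). Thermal terms come from the potential without the correction. Zero-point energy is not part of the electronic energies, while a hydrogen moves in this step. Counted from the start, the final form is 5.2 kcal/mol higher in electronic energy. The guess of 3.0 kcal/mol for the end minus the start in electronic energy came out 2.2 kcal/mol too low. In free energy at 298 K, the end minus the start is 4.1 kcal/mol. In the reactant form C5-H5 is 1.16 Å, at the transition state 1.75 Å. On C5-H5 at the saddle the forecaster named 1.50 Å, which is 0.25 Å too short. Pd6-H5 passes from 1.59 Å at the transition state to 1.58 Å in the product form. The guess for Pd6-H5 at the saddle, 1.61 Å, proved 0.02 Å too long. Pd6-C5 goes from 2.38 Å in the reactant form to 2.28 Å in the transition structure. Pd6-C3 is 2.04 Å in the reactant form, 2.15 Å in the transition state and 2.27 Å in the product form. C3-C5 runs from 1.50 Å through 1.41 Å at the saddle point to 1.37 Å. Pd6-P2 passes from 2.34 Å in the reactant form to 2.28 Å in the transition structure and to 2.23 Å in the product form. Pd6-P4 is 2.24 Å in the reactant form, 2.32 Å at the transition state and 2.36 Å in the product form.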